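`C[Se@@:3](=[O:2])[C:7](C)(CCC(=O)C(F)(F)F)[CH3:4]`

H4-O2 has to be made, and H4-C4 and C7-Se3 have to be broken, in `C[Se@@:3](=[O:2])[C:7](C)(CCC(=O)C(F)(F)F)[CH3:4]>>C[Se:3][OH:2].C[C:7](CCC(=O)C(F)(F)F)=[CH2:4]`. As drawn, from left to right, this step is a selenoxide syn elimination. In the reactant `C[Se@@:3](=[O:2])[C:7](C)([CH3:4])CCC(=O)C(F)(F)F`, Se3 is bonded to a methyl group, to O2 by a double bond and to C7, and it is drawn with a defined configuration. C7 carries no hydrogen: its four partners are Se3, the methyl carbon C4, a further methyl group and a chain of two methylene units that ends at a ketone carbonyl bearing a trifluoromethyl group. H4 is one of the three hydrogens on C4. H4 passes from C4 to O2, and Se3 leaves C7. C4-C7 rises to a double bond, and one molecule becomes two. C4 is the methylene end of the alkene `[CH2:4]=[C:7](C)CCC(=O)C(F)(F)F`, where C7 holds the methyl group and the chain. Se3 in `C[Se:3][OH:2]` is singly bonded to the methyl group and to O2, and O2 carries the former H4. The structures are the gas-phase ones throughout, and a solvent model is laid on them in single-point calculations; barriers are told in electronic energy, at B3LYP-D3(BJ)/def2-SVP; a barrier is counted from the reactant at its lowest located minimum. This step's barrier stands at 21.6 kcal/mol in a conductor-like polarizable continuum model of acetonitrile and at 21.5 kcal/mol in the SMD (solvation model based on density) continuum model of acetonitrile: a change of -0.1 kcal/mol. With 148 steps of this class counted, the shift of the barrier has -0.4 kcal/mol as its median and -0.7 kcal/mol to -0.1 kcal/mol as the span of eight in ten; this step, itself counted, lies at the upper edge of that span. If a further step of this class is in question, take 0.4 kcal/mol off the value in the conductor-like model of acetonitrile, and the result estimates that step's barrier in the SMD model of acetonitrile; the margin on that is 0.3 kcal/mol, the farthest that the span runs from its median; such a margin leaves each model's own error aside; at 0.3 kcal/mol the margin is over half of the median's 0.4 kcal/mol: the rule says which way the barrier shifts rather than how far. Carried out on this step, the rule gives 21.6 kcal/mol less 0.4 kcal/mol, that is 21.2 kcal/mol, and the calculation in the SMD model of acetonitrile has 21.5 kcal/mol, and that leaves 0.3 kcal/mol, inside the margin; with nothing taken off the gap would be 0.1 kcal/mol: on this step the rule does worse than leaving the barrier as it is. On the same geometries the more reliable ωB97M-V/def2-TZVP puts this step's gas-phase barrier 8.6 kcal/mol higher than B3LYP-D3(BJ)/def2-SVP does.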